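In the azimine `COC(=O)[N-:9]/[N+:8](C)=[N:4]/C`, a methoxycarbonyl group sits on N9, and one methyl group each sits on N8 and N4. Its partner is the alkene `C/[CH:7]=[CH:5]\C`, in which C7 and C5 each carry one methyl group and one hydrogen, with the two methyl groups drawn cis across the double bond. The product side shows `COC(=O)[N:9]1[N:8](C)[N:4](C)[C@H:7](C)[C@@H:5]1C`. The step drawn here, read from left to right, is a 1,3-dipolar cycloaddition of an azimine to an alkene.

The three nitrogen atoms of the azimine stand in a row, N9, N8 and N4, with N8 in the middle. N9 bears the formal negative charge, N8 bears the formal positive charge, and a double bond joins N8 to N4. On the product side, N4-C7 and N9-C5 are new bonds, and they close a saturated ring of five atoms: three adjacent nitrogen atoms and two adjacent carbon atoms. N4-N8 drops to a single bond, and C7-C5 drops to a single bond. The product carries no formal charge. The new bond at C5 ends on the nitrogen that bears the carbonyl carbon, and the new bond at C7 ends on a nitrogen that bears a methyl group. C7 and C5 are stereocentres in the product, each bonded to a hydrogen, a methyl carbon, the other ring carbon and a ring nitrogen.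

Only the level of the energy changes: the geometries are those of B3LYP-D3(BJ)/def2-SVP; by reaction energy is meant the difference between the separate, relaxed molecules of the two sides; the energies are electronic, in the gas phase. This step's reaction energy reads -40.7 kcal/mol at B3LYP-D3(BJ)/def2-SVP and -43.3 kcal/mol at ωB97M-V/def2-TZVP; the shift is -2.6 kcal/mol. For this class (232 counted steps), the shift has a median of -1.5 kcal/mol, eight of ten from -2.9 kcal/mol to -0.2 kcal/mol; this step is among those counted and lies inside that span. Given a further step of the class, take 1.5 kcal/mol off its reaction energy at B3LYP-D3(BJ)/def2-SVP to estimate the one at ωB97M-V/def2-TZVP, with a margin of 1.4 kcal/mol (how far the span above reaches from its median); that margin is on the change of level alone. Worked on this step, -40.7 kcal/mol less 1.5 kcal/mol makes -42.2 kcal/mol; the value computed at ωB97M-V/def2-TZVP is -43.3 kcal/mol; the difference, 1.1 kcal/mol, is inside the margin.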